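`C[C:9]#[N+:7][CH-:1]/[C:8](C)=[N:5]/C(F)F`

Which bonds have to be made and broken between the labelled atoms C9, N7, C1, C8 and N5? Read them off the reaction as drawn: `C[C:9]#[N+:7][CH-:1]/[C:8](C)=[N:5]/C(F)F>>C[c:9]1[n:7][cH:1][c:8](C)[n:5]1C(F)F`. As drawn, from left to right, this step is a ring closure of a C-imidoyl nitrile ylide to an imidazole. Start with the reactant, an open chain that runs through those five atoms in that order. C9 carries a methyl group and is joined to N7 by a triple bond. N7 bears the formal positive charge and has one further neighbour, C1. C1 bears the formal negative charge and one hydrogen, and a single bond joins it to C8. C8 carries the second methyl group and is joined to N5 by a double bond. N5 carries the difluoromethyl group.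

What has to happen to this chain? Its two ends have to meet. C9-N5 forms, and it is the one new bond between atoms that are apart in the reactant. Does anything break? As drawn, no bond is lost outright; three bonds change their order instead. C1-C8 rises to a double bond. C8-N5 drops to a single bond. C9-N7 gives up its triple bond and remains as a ring bond.

What is new in the product? A five-membered ring, closed by C9-N5, and no formal charge on any atom. Every substituent keeps its atom, and no hydrogen changes place: N5 now bears two ring bonds and the difluoromethyl group, while N7 bears two ring bonds and nothing else.

Electronic energies in the gas phase, barriers from the reactant at its lowest located minimum; both levels on geometries from B3LYP-D3(BJ)/def2-SVP. From B3LYP/def2-SVP to B3LYP-D3(BJ)/def2-SVP this step's barrier goes from 2.1 kcal/mol to 1.3 kcal/mol: by -0.8 kcal/mol. Its class, 43 steps computed alike, has a median of -0.9 kcal/mol for that change, with eight of ten from -1.2 kcal/mol to 0.0 kcal/mol: this step lies inside that span. What to allow for on a next step of this class computed alike: 0.9 kcal/mol around the barrier at B3LYP/def2-SVP with the class's median added, as in eight of ten or more of these steps. This step's own sum, 1.2 kcal/mol, misses its barrier at B3LYP-D3(BJ)/def2-SVP by 0.1 kcal/mol: within the allowance; taken as it is, the barrier at B3LYP/def2-SVP misses that at B3LYP-D3(BJ)/def2-SVP by 0.8 kcal/mol; this step is one of the 43 steps counted.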